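How high is the barrier when this diazo compound and bromoethyne close a ring, and is it one number or several?

The bonds change in a ring of five atoms at the saddle point, and the reaction as drawn names those atoms: `CC(=O)[C:7](C)=[N+:8]=[N-:6].Br[C:2]#[CH:4]>>CC(=O)[C@:7]1(C)[N:8]=[N:6][CH:4]=[C:2]1Br`. Let us read it slowly, starting on the left. C7 carries an acetyl group and a methyl group and is doubly bonded to N8, and N8 is doubly bonded to the terminal nitrogen N6. N8 bears a formal positive charge and N6 a formal negative one. That gives a chain of three atoms, with a carbon at one end and a nitrogen at the other.

The second molecule has only two carbons. C2 carries the bromine, C4 carries the hydrogen, and C2-C4 is a triple bond. Each end of the chain has to meet one of these carbons, and the product tells us which meets which: C7 is joined to C2, and N6 is joined to C4. The carbon with the bromine therefore stands next to the carbon with the acetyl and methyl groups, and the carbon with the hydrogen stands next to nitrogen.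

So two bonds form, C7-C2 and N6-C4, in the same step. C7-N8 drops to a single bond, and C2-C4 drops to a double bond. N8-N6 is drawn double on both sides. In the product C7 has four single bonds, to the acetyl group, the methyl group, N8 and C2, and the drawing gives it a defined configuration. The product is a ring of five atoms with a nitrogen-nitrogen double bond and a carbon-carbon double bond, and it carries no formal charges. The calculation describes the acetyl group's carbonyl as s-trans to the reacting C7-N8 double bond at the transition state.

Energies are electronic, at B3LYP-D3(BJ)/def2-SVP; the barrier is counted from the complex of the two partners; each number in a solvent rests on single points at the gas-phase geometries and is set against the gas phase; 0.5 kcal/mol or less counts as about the same. The calculation gives a barrier of 18.0 kcal/mol in the gas phase. In acetonitrile the conductor-like model raises the barrier by 0.7 kcal/mol and SMD lowers it by 0.2 kcal/mol: the second counts as about the same as in the gas phase. In toluene the conductor-like model raises the barrier by 0.4 kcal/mol and SMD lowers it by 0.2 kcal/mol: both count as about the same as in the gas phase. Between the two solvents in the conductor-like model the barrier differs by 0.3 kcal/mol, which counts as about the same. The charges are IAO charges. The labelled atoms are C7, N8 and N6 of the diazo chain and C2 and C4 of the triple bond, and at them C7-C2 and N6-C4 form, C7-N8 drops to a single bond and C2-C4 drops to a double bond. Signs aside, the labelled atoms bear 0.21 e less charge at the transition state than at the reactant end of the path. In every 100 steps computed alike whose labelled atoms bear over 0.10 e less charge, signs aside, at the transition state, acetonitrile in the conductor-like model lowers the barrier in 31, raises it in 33 and leaves it about the same in 36: this step belongs to the 33 with the higher barrier; in SMD acetonitrile leaves this step's barrier about the same.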